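`CC(=O)c1cc[c:8]([N:3]=[N+:1]=[N-:2])[n:7]c1`

The pyridine ring of the reactant carries an azide group on C8, and C8 has the ring nitrogen N7 as its neighbour: `CC(=O)c1cc[c:8]([N:3]=[N+:1]=[N-:2])[n:7]c1>>CC(=O)c1cc[c:8]2[n:3][n:1][n:2][n:7]2c1`. As drawn, from left to right, this step is an azide-tetrazole ring closure.

What does the reactant hold at these atoms? It is a pyridine with two substituents, the azide group and an acetyl group, the latter on the ring carbon para to C8. The azide is an open chain of three nitrogens: N3 is bonded to C8, N1 is the central atom with a formal positive charge, and N2 is the terminal atom with a formal negative charge. N7 has two ring neighbours, C8 and a ring carbon bearing one hydrogen.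

Which bonds are new, and which are gone? N7-N2 forms, joining the end of the chain to the ring nitrogen. No bond breaks as drawn. C8-N3 gains double-bond character.

What is the product? It is a fused bicycle. A five-membered ring of four nitrogens and one carbon, made up of C8, N3, N1, N2 and N7, shares the atoms C8 and N7 with the six-membered ring. N7 now has three bonds, to C8, to N2 and to its ring carbon, and the product is drawn with no formal charges.

Reaction energies are differences between the reactant and the product, each at its lowest located minimum; the geometries come from B3LYP-D3(BJ)/def2-SVP and stay the same at both levels; the energies are electronic, in the gas phase. From M06-2X/def2-TZVP to ωB97M-V/def2-TZVP this step's reaction energy goes from -1.0 kcal/mol to -3.4 kcal/mol; that is a shift of -2.4 kcal/mol. Over 401 counted steps of this class, the same change of level shifts the reaction energy by -2.4 kcal/mol in the median, by -2.9 kcal/mol to -2.2 kcal/mol in eight of ten; this step, one of those counted, lies inside that span. For a further step of this class, its reaction energy at M06-2X/def2-TZVP less 2.4 kcal/mol stands for the one at ωB97M-V/def2-TZVP, give or take 0.5 kcal/mol, as far as that span reaches from the median; the margin tells how well the one level can stand in for the other in this class, not how accurate either is. On this step -1.0 kcal/mol less 2.4 kcal/mol gives -3.4 kcal/mol, which is the value computed at ωB97M-V/def2-TZVP to the tenth.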